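Let us start with what is drawn on the board: `Oc1ccc([C@@H:9]2[CH:7]=[CH:5][CH:8]=[CH:3]2)cc1>>Oc1ccc([C:9]2=[CH:7][CH:5]=[CH:8][CH2:3]2)cc1`. In the reactant `Oc1ccc([CH:9]2[CH:7]=[CH:5][CH:8]=[CH:3]2)cc1` a five-membered carbon ring carries one saturated carbon, C9. That carbon bears H9 and the hydroxyphenyl group, and its ring neighbours are C7 and C3, each drawn as one end of a double bond. In this step H9-C9 breaks and H9-C3 forms. On the drawing C9-C7 rises to a double bond, C7-C5 drops to a single bond, C5-C8 rises to a double bond and C8-C3 drops to a single bond. The product `Oc1ccc(C2=CC=CC2)cc1` has the aryl group on a trigonal carbon.

What would one say from the structures alone? The forecaster reasoned that the ring keeps origin and terminus of the hydrogen close, so that the climb should be easier than in an open chain. It thought that the aryl group would stabilise the trigonal character developing at C9, and that the barrier should therefore lie somewhat below that of the unsubstituted ring. For the reaction energy the forecaster argued that the aryl ring would be cut off from the diene in the reactant and conjugated with it in the product, so the product should be the more stable side.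

Now we need a convention: the level is ωB97M-V/def2-TZVP//B3LYP-D3(BJ)/def2-SVP in the gas phase and the energies are given in electronic energy, unless something else is named; a barrier is counted from the reactant at its lowest located minimum. With that fixed, our saddle point stands at a 24.1 kcal/mol barrier in electronic energy above the reactant at its lowest located minimum at ωB97M-V/def2-TZVP//B3LYP-D3(BJ)/def2-SVP in the gas phase. On the height of the climb, the blind forecast of 24.0 kcal/mol for the barrier in electronic energy above the reactant at its lowest located minimum at ωB97M-V/def2-TZVP//B3LYP-D3(BJ)/def2-SVP in the gas phase lies 0.1 kcal/mol under the calculated value and counts as a hit. The blind forecast of -4.0 kcal/mol for the reaction energy in electronic energy between the separate, relaxed molecules of the two sides at ωB97M-V/def2-TZVP//B3LYP-D3(BJ)/def2-SVP in the gas phase lies 1.1 kcal/mol over the calculated value and counts as a hit.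

Next we walk through the kinds of energy. As a first correction, going from electronic energy to electronic energy with zero-point energy at B3LYP-D3(BJ)/def2-SVP in the gas phase lowers the barrier, counted from the reactant at its lowest located minimum, by 2.2 kcal/mol. The enthalpy of activation is the enthalpy of the saddle point minus that of the reactant, thermal terms included on both sides. We write down a 21.7 kcal/mol barrier in enthalpy above the reactant at its lowest located minimum at ωB97M-V/def2-TZVP//B3LYP-D3(BJ)/def2-SVP in the gas phase. In the harmonic treatment we get a 22.1 kcal/mol barrier in free energy (harmonic, 1 atm) above the reactant at its lowest located minimum at ωB97M-V/def2-TZVP//B3LYP-D3(BJ)/def2-SVP in the gas phase. Treating the low modes after Grimme leaves us with a 22.0 kcal/mol barrier in free energy (low modes after Grimme, 1 atm) above the reactant at its lowest located minimum at ωB97M-V/def2-TZVP//B3LYP-D3(BJ)/def2-SVP in the gas phase, and the other standard state gives a 22.0 kcal/mol barrier in free energy (low modes after Grimme, 1 M) above the reactant at its lowest located minimum at ωB97M-V/def2-TZVP//B3LYP-D3(BJ)/def2-SVP in the gas phase.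

Then the same geometries at other levels: the barrier in electronic energy above the reactant at its lowest located minimum in the gas phase, always with the saddle point and the minima on both sides as optimised at B3LYP-D3(BJ)/def2-SVP, comes to 23.1 kcal/mol at B3LYP-D3(BJ)/def2-SVP, 24.8 kcal/mol at B3LYP/6-31G(d), 24.3 kcal/mol at B3LYP-D3(BJ)/def2-TZVP, 22.4 kcal/mol at M06-2X/def2-TZVP and 24.1 kcal/mol at ωB97M-V/def2-TZVP. Against the geometry's own level, in electronic energy in the gas phase, the change from B3LYP-D3(BJ)/def2-SVP to B3LYP-D3(BJ)/def2-TZVP//B3LYP-D3(BJ)/def2-SVP raises the barrier, counted from the reactant at its lowest located minimum, by 1.2 kcal/mol. For the other functional, in electronic energy in the gas phase, the change from B3LYP-D3(BJ)/def2-SVP to M06-2X/def2-TZVP//B3LYP-D3(BJ)/def2-SVP moves the barrier, counted from the reactant at its lowest located minimum, by 0.6 kcal/mol, which counts as about the same.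

Finally the media. Going from the gas phase to the SMD (solvation model based on density) continuum model of toluene at B3LYP-D3(BJ)/def2-SVP, in electronic energy, moves the barrier, counted from the reactant at its lowest located minimum, by 0.9 kcal/mol, which counts as about the same. Going from the gas phase to the SMD (solvation model based on density) continuum model of acetonitrile at B3LYP-D3(BJ)/def2-SVP, in electronic energy, lowers the barrier, counted from the reactant at its lowest located minimum, by 1.7 kcal/mol.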